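Student: In the step from `C[C:1](O)([C-:6]=[NH2+:8])[C:5](N)=O` to `C/C(O)=C(\N)C(N)=O`, how does the amide group get from one carbon to the next, and what does it cost?

Tutor: Begin with the bonds. C5-C6 forms and C5-C1 breaks. With the labels written in, the step is `C[C:1](O)([C-:6]=[NH2+:8])[C:5](N)=O>>C/[C:1](O)=[C:6](/[C:5](N)=O)[NH2:8]`. C5 is the carbonyl carbon of the amide group. In the reactant it is bonded to C1, the carbon that also bears the methyl group and the hydroxyl group. C6 is the neighbour of C1; it is drawn with a negative formal charge and a double bond to N8, which is drawn with a positive one. In the product C5 is bonded to C6, and both formal charges are gone. Two further bonds adjust along the way. C6-C1 rises to a double bond. C6-N8 drops to a single bond. C1, C5 and C6 are the three reacting carbons, so the migrating carbon and the two carbons it moves between make a ring of three atoms at the transition state.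

That leaves the open questions. How do the lengths of the bond being made and the bond being lost stand when the energy is near its top? Where on the path does the transition state lie? How high is the barrier? Does the path run in one go, or does it pause somewhere?

Two conventions are needed for what comes next. For the energies, barriers are counted from the minimum at the reactant end of the path; unless something else is named they are given in electronic energy, in the gas phase, at B3LYP-D3(BJ)/def2-SVP. For the bonds, bond orders are Wiberg bond orders in the IAO basis.

Now follow C5 on its way from C1 to C6, and look at the three-membered ring in the middle of the migration. The calculation finds that 50% into the stretch of the path in which the bonds change, the electronic energy at B3LYP-D3(BJ)/def2-SVP in the gas phase stands at 31.5 kcal/mol above the minimum at the reactant end of the path; C5-C6 is 1.91 Å long (bond order 0.43), C5-C1 is 1.98 Å long (0.40). As for the saddle point itself, the transition state comes at 51% of the stretch of the path in which the bonds change, and judged by how far the bond changes have come, the transition state is central.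

For the height of that saddle point the calculation gives a barrier of 31.4 kcal/mol in electronic energy above the minimum at the reactant end of the path at B3LYP-D3(BJ)/def2-SVP in the gas phase. On the same geometries, a second functional gives a barrier of 34.4 kcal/mol in electronic energy above the minimum at the reactant end of the path at ωB97M-V/def2-TZVP//B3LYP-D3(BJ)/def2-SVP in the gas phase.

You asked how each of the two bonds at C5 progresses. For the new bond the calculation finds that C5-C6 is half changed at 55% of the stretch of the path in which the bonds change. For the old bond it finds that C5-C1 is half changed at 44% of that stretch. On the question of a pause, the path runs in one stage.

Look next at the product end, where C5 is settling on C6 and the link to C1 is what to check. There the calculation finds that 98% into the stretch of the path in which the bonds change, the electronic energy at B3LYP-D3(BJ)/def2-SVP in the gas phase stands at 12.9 kcal/mol above the minimum at the reactant end of the path; C5-C6 is 1.53 Å long (bond order 0.96), C5-C1 is 2.24 Å long (0.08).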